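I start with what is drawn. One partner is `O[CH:6]=[CH2:4]`. C6 carries the hydroxyl group and is doubly bonded to the methylene end C4. The other partner is `C=[CH:7][NH:1]C`. N1 carries a methyl group and a hydrogen, and it is singly bonded to C7. C7 is doubly bonded to a terminal methylene carbon. The product is `C=[CH:7][CH2:4][C@H:6](O)[NH:1]C`.

Now I list the bonds. C7-C4 forms. N1-C6 forms. N1-C7 breaks. C6-C4 drops to a single bond. The vinyl group on C7 is still there in the product. C6 ends up with both the hydroxyl group and the nitrogen. The reacting atoms N1, C7, C4 and C6 form a ring of four atoms at the transition state.

What would one expect from the drawing alone? The forecaster reasoned that a four-centre exchange of this kind should suffer from poor orbital overlap. It reasoned that twisting the partners into the four-membered array should cost energy as well, and its guessed barrier was built on these two points. The forecaster mistakenly thought that the nitrogen lone pair would give C7 an electrophilic character, whereas in an enamine that lone pair donates into the double bond and makes the terminal methylene carbon nucleophilic. It thought that the hydroxyl group would make C4 the nucleophilic carbon. The forecaster inferred that C7 and C4 should make contact at the start. It expected positive character to build at C6 and to pull N1 across. The forecaster argued that C7 would have to release N1 to let it swing toward C6, so N1-C7 should change before N1-C6. It pictured one saddle point but a path in two stages, with the carbon-carbon bond and the nitrogen's departure expected ahead of the closure to C6. The forecaster judged that the distorted array should look like neither end, so the transition state was expected to be central.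

Now I walk the path. I fix my conventions once: energies are given in electronic energy at B3LYP-D3(BJ)/def2-SVP in the gas phase, unless something else is named, and a barrier is counted from the complex of the two partners. Also, bond orders are Wiberg bond orders in the IAO basis.

I go to the top of the climb and look at all three forming or breaking bonds of the ring there. In the calculation, 49% into the stretch of the path in which the bonds change, the electronic energy at B3LYP-D3(BJ)/def2-SVP in the gas phase stands at 67.3 kcal/mol above the complex of the two partners; C7-C4 is 2.13 Å long (bond order 0.43), N1-C6 is 1.59 Å long (0.76), N1-C7 is 1.53 Å long (0.87). So the blind forecast that C7-C4 would form ahead of N1-C6 does not hold. Where is the saddle point itself? I note that the transition state lies at 52% of the stretch of the path in which the bonds change. As for its position, the blind forecast that the transition state would be central holds: judged by how far the bond changes have come, the transition state is central.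

How high is it? The path's own level gives a barrier of 67.3 kcal/mol in electronic energy above the complex of the two partners at B3LYP-D3(BJ)/def2-SVP in the gas phase. A single point on the same geometry gives a barrier of 65.5 kcal/mol in electronic energy above the complex of the two partners at ωB97M-V/def2-TZVP//B3LYP-D3(BJ)/def2-SVP in the gas phase. The blind forecast of 44.0 kcal/mol for the barrier in electronic energy above the complex of the two partners at B3LYP-D3(BJ)/def2-SVP in the gas phase lies 23.3 kcal/mol under the calculated value.

Next I look at the nitrogen. It has one old bond and one new one, and I ask which of them moves when. The computed bond orders say that N1-C6 reaches half of its change at 34% of the stretch of the path in which the bonds change. For the old bond, N1-C7 reaches half of its change at 69% of that stretch. Regarding the sequence at nitrogen: the blind forecast that N1-C7 would change before N1-C6 along the path does not hold: along the path N1-C7 lags behind N1-C6.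

I move on past the saddle point and check the old bond of the nitrogen again, beside the two new ones. On the product side, 75% into the stretch of the path in which the bonds change, the electronic energy at B3LYP-D3(BJ)/def2-SVP in the gas phase stands at 54.0 kcal/mol above the complex of the two partners; C7-C4 is 1.71 Å long (bond order 0.88), N1-C6 is 1.50 Å long (0.91), N1-C7 is 1.75 Å long (0.49).

One question is left, the shape of the whole path. Here the answer is short: the blind forecast that the path would run in two stages does not hold: the path runs in one stage.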